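The bonds that change are named by the labels of the reaction `O=[C:9]=[CH:3]N[CH:6]=[O:2]>>O=[C:9]1[O:2][CH:6]2N[CH:3]12`. The steps of one class all share one pattern of changing bonds between the same elements; in this step a carbon-carbon bond forms, a carbon-oxygen bond forms, a carbon-carbon double bond becomes a single bond and a carbon-oxygen double bond becomes a single bond; the members are steps that start from one molecule, taken from a public data set and computed anew. Membership goes by the changing bonds and by which of them share an atom, not by what else the molecule bears; the largest member has 9 non-hydrogen atoms. C6-C3 and C9-O2 are the two bonds to be made, each between atoms that stand apart in the reactant. C3-C9 drops to a single bond, and C6-O2 drops to a single bond. The reactant is one open chain of six non-hydrogen atoms, a ketene joined through nitrogen to a formyl group. C9 is the central ketene carbon: it carries the terminal oxygen by a double bond and no hydrogen. C3, the other ketene carbon, carries one hydrogen and the nitrogen. That nitrogen carries one hydrogen of its own and links C3 to C6, the formyl carbon, which carries one hydrogen and the double bond to O2. Neither molecule bears a formal charge, and all four labelled atoms belong to the one molecule. The product is bicyclic: a four-membered lactone ring of C9, O2, C6 and C3 shares its C6-C3 edge with a three-membered aziridine ring closed by the nitrogen. C9 now bears O2 as an ester oxygen beside its carbonyl oxygen, and C3 and C6 are each saturated ring-fusion carbons with one hydrogen. The geometries come from B3LYP-D3(BJ)/def2-SVP; the barriers, electronic energies in the gas phase, count from the minimum at the reactant end of the path. At B3LYP-D3(BJ)/def2-SVP this step's barrier is 49.7 kcal/mol, at ωB97M-V/def2-TZVP 45.4 kcal/mol: a move by -4.3 kcal/mol. The class's own record, 118 steps computed alike: a median move of -2.7 kcal/mol, eight of ten from -4.7 kcal/mol to -1.2 kcal/mol: this step lies inside that span. The barrier at ωB97M-V/def2-TZVP of a next step computed alike is estimated by its barrier at B3LYP-D3(BJ)/def2-SVP with the class's median added, give or take 2.0 kcal/mol: eight of ten or more of the counted steps lay inside. If nothing is added, this step's barrier at B3LYP-D3(BJ)/def2-SVP is 4.3 kcal/mol off the one at ωB97M-V/def2-TZVP; the sum with the median, 47.0 kcal/mol, is 1.6 kcal/mol off, within the allowance. This step is itself among the 118 steps counted.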